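In `O=[c:3]1[o:4][n:1][c:6]([CH2:2]C2OCCO2)[o:5]1` the ring carbon C6 carries the methylene carbon C2, and C2 in turn carries a saturated five-membered acetal ring, attached through the carbon that stands between that ring's two oxygens. None of the labelled atoms lies in the acetal ring. The other ring of the molecule also has five members: it runs from the carbonyl carbon C3 through O4, N1, C6 and O5 back to C3. C3 bears three oxygens, O4 and O5 in the ring and the carbonyl oxygen outside it. N1 stands between O4 and C6 and carries no substituent. O5 links C6 to C3. The reaction as drawn is `O=[c:3]1[o:4][n:1][c:6]([CH2:2]C2OCCO2)[o:5]1>>O=[C:3]=[O:4].C1COC([CH2:2][N:1]=[C:6]=[O:5])O1`. The step drawn here, read from left to right, is a loss of carbon dioxide from a dioxazolone to an isocyanate (the Lossen type).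

One reactant gives two products, and the dioxazolone ring is present in neither. Three bonds break. N1-O4 breaks, which parts the two directly joined ring heteroatoms. C3-O5 breaks, which separates the carbonyl carbon from the oxygen on C6. C2-C6 breaks, which takes the side chain off the ring carbon. One bond forms: C2-N1 forms, and the methylene carbon is now attached at N1, the atom next to C6 in the ring. C2 is the one carbon of the side chain among the reacting atoms; on both sides of the arrow it is a saturated carbon with two hydrogens and the acetal carbon on it. Two further bonds change their order: C6-O5 rises to a double bond, and O4-C3 rises to a double bond. No bond to hydrogen forms or breaks, and the acetal ring is the same on both sides. The products are `O=[C:3]=[O:4]`, in which C3 bears O4 and the carbonyl oxygen as two double-bonded oxygens, and `[O:5]=[C:6]=[N:1][CH2:2]C1OCCO1`, in which N1 bears C2 and C6 bears N1 and O5, with a double bond to each.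

B3LYP-D3(BJ)/def2-SVP for energies, geometries and harmonic frequencies alike, an ideal gas at 298.15 K and 1 atm; in this class one molecule passes through the saddle point, and barriers count from the reactant at its lowest located minimum. The Gibbs free energy of activation is the electronic barrier plus the changes in zero-point energy and thermal enthalpy, plus the entropy term, which is minus the temperature times the change in entropy. A correction of -4.2 kcal/mol leads from 39.3 kcal/mol in electronic energy to 35.1 kcal/mol in free energy. The entropy term alone comes to -1.7 kcal/mol: a single molecule keeps its translation and nearly all its rotation on the way to the saddle point. 233 reactions of the class are counted: their median correction is -4.2 kcal/mol, and four of five run from -4.8 kcal/mol to -3.7 kcal/mol; here it lies inside that range. Among these reactions a correction of -4.2 kcal/mol brought the electronic barrier to the one in free energy, within a margin of 0.6 kcal/mol, in at least four cases in five. For this reaction the median correction gives 35.1 kcal/mol, the computed barrier 35.1 kcal/mol: a gap of 0.0 kcal/mol, inside the margin.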